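The question asks what "the barrier" of this step amounts to, given that one saddle point can be quoted as several numbers. In the reaction as drawn, `c1ccc([C:2]#[N+:9][CH2-:6])cc1.FC(F)(F)C[C:3]#[CH:1]>>FC(F)(F)C[C:3]1=[CH:1][C:2](c2ccccc2)=[N:9][CH2:6]1`, a phenyl group sits on C2, N9 carries the formal positive charge, and the methylene end C6 carries the formal negative charge. On the other partner, C1 bears a hydrogen, and C3 bears a methylene group that carries the trifluoromethyl group. Two new bonds are drawn, C2-C1 and C6-C3. The product holds a five-membered ring. As drawn, from left to right, this step is a 1,3-dipolar cycloaddition of a nitrile ylide to an alkyne.

How high is the saddle point, which kind of energy is quoted, and from where is it counted? Unless something else is named, an energy here is an electronic energy at ωB97M-V/def2-TZVP on geometries from B3LYP-D3(BJ)/def2-SVP in the gas phase, and a barrier is counted from the separated molecules. The calculation gives a barrier of 7.4 kcal/mol in electronic energy above the separated molecules at ωB97M-V/def2-TZVP//B3LYP-D3(BJ)/def2-SVP in the gas phase for this step.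

What happens when the zero-point energy enters? The saddle point then stands at a barrier of 8.0 kcal/mol in electronic energy with zero-point energy above the separated molecules at ωB97M-V/def2-TZVP//B3LYP-D3(BJ)/def2-SVP in the gas phase. Going from electronic energy to electronic energy with zero-point energy at B3LYP-D3(BJ)/def2-SVP in the gas phase moves the barrier, counted from the separated molecules, by 0.6 kcal/mol, which counts as about the same. The enthalpy of activation is the enthalpy difference between the saddle point and the molecules from which the count starts. Here the step has a barrier of 8.0 kcal/mol in enthalpy above the separated molecules at ωB97M-V/def2-TZVP//B3LYP-D3(BJ)/def2-SVP in the gas phase. With the harmonic treatment, the step shows a barrier of 19.5 kcal/mol in free energy (harmonic, 1 atm) above the separated molecules at ωB97M-V/def2-TZVP//B3LYP-D3(BJ)/def2-SVP in the gas phase. Going from electronic energy to free energy (harmonic, 1 atm) at B3LYP-D3(BJ)/def2-SVP in the gas phase raises the barrier, counted from the separated molecules, by 12.1 kcal/mol. A different treatment of the low modes gives a barrier of 21.1 kcal/mol in free energy (low modes after Grimme, 1 atm) above the separated molecules at ωB97M-V/def2-TZVP//B3LYP-D3(BJ)/def2-SVP in the gas phase. What does the standard state do? On changing it, the harmonic treatment comes to a barrier of 17.6 kcal/mol in free energy (harmonic, 1 M) above the separated molecules at ωB97M-V/def2-TZVP//B3LYP-D3(BJ)/def2-SVP in the gas phase, and the treatment of the low modes comes to a barrier of 19.3 kcal/mol in free energy (low modes after Grimme, 1 M) above the separated molecules at ωB97M-V/def2-TZVP//B3LYP-D3(BJ)/def2-SVP in the gas phase.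

Until now every count has started from the separated molecules. The two partners also form a complex, a minimum at the reactant end of the path, and a count can start there. From that complex the step has a barrier of 11.3 kcal/mol in electronic energy above the complex of the two partners at ωB97M-V/def2-TZVP//B3LYP-D3(BJ)/def2-SVP in the gas phase. The harmonic treatment from the same zero comes to a barrier of 15.1 kcal/mol in free energy (harmonic, 1 atm) above the complex of the two partners at ωB97M-V/def2-TZVP//B3LYP-D3(BJ)/def2-SVP in the gas phase, and the treatment of the low modes brings a barrier of 13.2 kcal/mol in free energy (low modes after Grimme, 1 atm) above the complex of the two partners at ωB97M-V/def2-TZVP//B3LYP-D3(BJ)/def2-SVP in the gas phase. How far apart do the two zeros lie? Counted from the complex of the two partners the barrier in electronic energy at B3LYP-D3(BJ)/def2-SVP in the gas phase is 5.0 kcal/mol higher than counted from the separated molecules. Keep basis-set superposition in mind: with a double-zeta basis, partners that sit close use each other's basis functions, so the complex and the saddle point both come out a few kcal/mol too low relative to the separated molecules.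

Where does the step lead? The path ends at `FC(F)(F)CC1=CC(c2ccccc2)=NC1`. The path shows a reaction energy of -89.9 kcal/mol in electronic energy between the minima at the two ends of the path at B3LYP-D3(BJ)/def2-SVP in the gas phase. The step has a reaction energy of -93.4 kcal/mol in electronic energy between the minima at the two ends of the path at ωB97M-V/def2-TZVP//B3LYP-D3(BJ)/def2-SVP in the gas phase.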